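Take the two dienes as drawn, `[CH2:8]=[CH:3][CH2:7][C@:1](C)([CH:9]=[CH2:2])C(=O)CC` and `[CH2:8]=[CH:3][CH2:7][C@:1](C)([CH:9]=[CH2:2])c1cccnc1`, and ask what they share. In each, C1 is a quaternary carbon that bears a methyl group, a vinyl group made of C9 and C2, and an allyl group made of C7, C3 and C8. The fourth substituent on C1 is the one change: propanoyl in one member, 3-pyridyl in the other. In both, C8-C2 forms and C7-C1 breaks, and the reacting atoms form a ring of six atoms in a boat. The varied group therefore stands on an atom that loses a bond.

What should such a group do there? The forecaster pictured C1 as the end of an allyl-like fragment, where a developing p orbital would be felt most. It reasoned that a group conjugating with that orbital would lower the barrier. The forecaster expected the 3-pyridyl ring to spread the density at C1 very effectively. It judged that a single carbonyl would stabilize that centre less than a full ring would, and that the carbonyl would already stabilize the reactant somewhat. The forecaster concluded that the 3-pyridyl member would have the lower boat barrier by a gap it put a figure on.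

Energies are given in electronic energy at ωB97M-V/def2-TZVP//B3LYP-D3(BJ)/def2-SVP in the gas phase, unless something else is named, and a barrier is counted from the reactant at its lowest located minimum. The blind forecast that the 3-pyridyl member would have the lower barrier does not hold: the barrier in electronic energy above the reactant at its lowest located minimum at ωB97M-V/def2-TZVP//B3LYP-D3(BJ)/def2-SVP in the gas phase for the propanoyl member, 44.6 kcal/mol, is lower than that for the 3-pyridyl member, 46.8 kcal/mol. As for the gap between the two, the blind forecast of 2.0 kcal/mol for the gap by which the 3-pyridyl member would lie below the other, both barriers taken in electronic energy above the reactant at its lowest located minimum at ωB97M-V/def2-TZVP//B3LYP-D3(BJ)/def2-SVP in the gas phase, came out 4.2 kcal/mol too large. With propanoyl exchanged for 3-pyridyl on C1, the barrier in electronic energy above the reactant at its lowest located minimum at ωB97M-V/def2-TZVP//B3LYP-D3(BJ)/def2-SVP in the gas phase of the 3-pyridyl member lies 2.2 kcal/mol above that of the propanoyl member.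

Those are energies; what has to be known next is what the bonds are doing at each saddle point. By bond order is meant the Wiberg bond order in the IAO basis, at B3LYP-D3(BJ)/def2-SVP. The varied group stands on C1. The bond to ask about is C7-C1, and then C8-C2. C7-C1 is further along than C8-C2 at the transition state of the propanoyl member, and C7-C1 is further along than C8-C2 at the transition state of the 3-pyridyl member. Does either member stand apart from the other, bond by bond and in how evenly the two bonds move? The two members are about the same in the mean share of their change in bond order that the two forming and breaking bonds have made, the share of its change in bond order that C8-C2 has made, the share of its change in bond order that C7-C1 has made and the synchronicity, all at the transition state. Where on the path does the saddle point stand? The transition state is central in both members.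

A sceptic also asks where each step ends. The reaction energy in electronic energy between the separate, relaxed molecules of the two sides at ωB97M-V/def2-TZVP//B3LYP-D3(BJ)/def2-SVP in the gas phase for the propanoyl member, -1.7 kcal/mol, is higher than that for the 3-pyridyl member, -4.2 kcal/mol. And what do the two barriers come to at the level of the geometries? The barrier in electronic energy above the reactant at its lowest located minimum at B3LYP-D3(BJ)/def2-SVP in the gas phase for the 3-pyridyl member, 37.2 kcal/mol, is higher than that for the propanoyl member, 34.3 kcal/mol.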